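Question: for the rearrangement `CC(=O)[CH2:8][N+:2]#[C-:1]>>CC(=O)[CH:8]1[CH:1]=[N:2]1`, how high is the barrier at the level that gave the geometries, and what does each further level give on those same structures?

Two bonds have to be made and one broken. C1-H8 forms, C8-C1 forms, and C8-H8 breaks. In the reactant `[C-:1]#[N+:2][CH2:8]C(C)=O` the carbon C8 carries the hydrogen H8, the acetyl group and the isocyanide nitrogen N2, and N2 in turn holds the terminal carbon C1, which is drawn with a negative formal charge next to the positive one on N2. In the product `CC(=O)[CH:8]1[CH:1]=[N:2]1` the atoms C8, C1 and N2 make up a three-membered ring, the former H8 stands on C1, and the formal charges are gone. The acetyl group is drawn alike on both sides and takes no part in the bond changes.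

At the saddle point three of the four named atoms form a ring, and a bond that changes lies outside that ring. The hydrogen has to leave C8 and arrive at C1 in the same step in which the ring carbon-carbon bond is made.

What does this step cost, and how does the answer depend on the level named with it? The saddle point and the minima on both sides were optimised at B3LYP-D3(BJ)/def2-SVP; every other level enters as a single point on those structures. The convention comes before any energy: barriers are counted from the minimum at the reactant end of the path; unless something else is named they are given in electronic energy, in the gas phase, at B3LYP-D3(BJ)/def2-SVP.

With that settled, keeping the structures of the saddle point and of the minima on both sides as B3LYP-D3(BJ)/def2-SVP gave them, the barrier in electronic energy above the minimum at the reactant end of the path in the gas phase is 60.8 kcal/mol at B3LYP-D3(BJ)/def2-SVP, 60.8 kcal/mol at B3LYP/def2-SVP, 61.5 kcal/mol at M06-2X/def2-TZVP and 61.7 kcal/mol at ωB97M-V/def2-TZVP.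

Now the levels are taken one by one against the geometry's own. Start with the level that keeps the basis set. There, going from B3LYP-D3(BJ)/def2-SVP to B3LYP/def2-SVP//B3LYP-D3(BJ)/def2-SVP, in electronic energy in the gas phase, moves the barrier, counted from the minimum at the reactant end of the path, by 0.0 kcal/mol, which counts as about the same. The energy of the product end is given as an 18.1 kcal/mol reaction energy in electronic energy between the minima at the two ends of the path at B3LYP-D3(BJ)/def2-SVP in the gas phase, and beside it stands a 17.9 kcal/mol reaction energy in electronic energy between the minima at the two ends of the path at B3LYP/def2-SVP//B3LYP-D3(BJ)/def2-SVP in the gas phase.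

Next comes the level named after the Minnesota family. Here going from B3LYP-D3(BJ)/def2-SVP to M06-2X/def2-TZVP//B3LYP-D3(BJ)/def2-SVP, in electronic energy in the gas phase, moves the barrier, counted from the minimum at the reactant end of the path, by 0.6 kcal/mol, which counts as about the same. For the two ends of the path this level yields a 17.3 kcal/mol reaction energy in electronic energy between the minima at the two ends of the path at M06-2X/def2-TZVP//B3LYP-D3(BJ)/def2-SVP in the gas phase.

The remaining level is treated likewise. For the ends of the path it yields an 18.3 kcal/mol reaction energy in electronic energy between the minima at the two ends of the path at ωB97M-V/def2-TZVP//B3LYP-D3(BJ)/def2-SVP in the gas phase. As for the barrier, going from B3LYP-D3(BJ)/def2-SVP to ωB97M-V/def2-TZVP//B3LYP-D3(BJ)/def2-SVP, in electronic energy in the gas phase, moves the barrier, counted from the minimum at the reactant end of the path, by 0.9 kcal/mol, which counts as about the same.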